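`C[C:1]#[C:6]C.Fc1c(F)c(F)c([S:4][OH:9])c(F)c1F`

The bonds to be made are C1-H9 and C6-S4, the bond to be broken is O9-H9, and every heavy atom involved stands labelled in `C[C:1]#[C:6]C.Fc1c(F)c(F)c([S:4][OH:9])c(F)c1F>>C/[CH:1]=[C:6](\C)[S@:4](c1c(F)c(F)c(F)c(F)c1F)=[O:9]`. C1 and C6 are the two carbons of the triple bond, and each of them carries a methyl group. S4 sits on a benzene ring with five fluorine atoms and is joined to O9, which holds H9. On the product side the former H9 stands on C1, S4 is attached to C6, and O9 stays on S4. C1-C6 is drawn triple on the left and double on the right, and S4-O9 goes from single to double. As drawn, from left to right, this step is a syn addition of a sulfenic acid to an alkyne over five centres, giving the vinyl sulfoxide.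

What has to be known about this step? How high is its barrier, and above which zero does that height stand? Does the number stay put when the level of theory changes on the same structures? Where does the path end?

The setting, unless another is named: electronic energy, ωB97M-V/def2-TZVP//B3LYP-D3(BJ)/def2-SVP, the gas phase, with a barrier measured from the separated molecules. For the saddle point of this step, the calculation finds a barrier of 19.2 kcal/mol in electronic energy above the separated molecules at ωB97M-V/def2-TZVP//B3LYP-D3(BJ)/def2-SVP in the gas phase.

Is that zero the one the path itself starts from? The two partners meet in a complex at the reactant end of the path, and that minimum is a starting point of its own. From there the same saddle point has a barrier of 27.2 kcal/mol in electronic energy above the complex of the two partners at ωB97M-V/def2-TZVP//B3LYP-D3(BJ)/def2-SVP in the gas phase. How far apart do the two zeros lie at the level of the geometries? Counted from the complex of the two partners the barrier in electronic energy at B3LYP-D3(BJ)/def2-SVP in the gas phase is 11.8 kcal/mol higher than counted from the separated molecules. One caution: in a basis of this size each partner borrows the other's basis functions once the two are close, which lowers the complex and the transition state by a few kcal/mol against the separated molecules (basis-set superposition).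

That settles the zero and leaves the level. What happens when the geometries stay fixed and only the energy method is exchanged? One set of structures, the saddle point and the minima on both sides as optimised at B3LYP-D3(BJ)/def2-SVP, gives a barrier in electronic energy above the separated molecules in the gas phase of 12.9 kcal/mol at B3LYP-D3(BJ)/def2-SVP, 19.8 kcal/mol at B3LYP/6-31G(d), 12.1 kcal/mol at B3LYP-D3(BJ)/6-31G(d), 20.8 kcal/mol at M06-2X/def2-TZVP and 19.2 kcal/mol at ωB97M-V/def2-TZVP. Each value needs its reference, and the reference is the level at which the structures were optimised. How large is the step away from that reference in each case? Going from B3LYP-D3(BJ)/def2-SVP to B3LYP/6-31G(d)//B3LYP-D3(BJ)/def2-SVP, in electronic energy in the gas phase, raises the barrier, counted from the separated molecules, by 6.9 kcal/mol. Beside that stands a second comparison: going from B3LYP-D3(BJ)/def2-SVP to B3LYP-D3(BJ)/6-31G(d)//B3LYP-D3(BJ)/def2-SVP, in electronic energy in the gas phase, moves the barrier, counted from the separated molecules, by 0.8 kcal/mol: the two values count as about the same. A third comparison remains: going from B3LYP-D3(BJ)/def2-SVP to M06-2X/def2-TZVP//B3LYP-D3(BJ)/def2-SVP, in electronic energy in the gas phase, raises the barrier, counted from the separated molecules, by 7.9 kcal/mol.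

Last comes the medium, and the question is what a continuum around the molecules does to the count. Going from the gas phase to a conductor-like polarizable continuum model of toluene at B3LYP-D3(BJ)/def2-SVP, in electronic energy, raises the barrier, counted from the separated molecules, by 1.2 kcal/mol, and going from the gas phase to the SMD (solvation model based on density) continuum model of toluene at B3LYP-D3(BJ)/def2-SVP, in electronic energy, raises the barrier, counted from the separated molecules, by 1.9 kcal/mol. The second solvent gets the same two treatments: going from the gas phase to a conductor-like polarizable continuum model of acetonitrile at B3LYP-D3(BJ)/def2-SVP, in electronic energy, raises the barrier, counted from the separated molecules, by 2.0 kcal/mol, and going from the gas phase to the SMD (solvation model based on density) continuum model of acetonitrile at B3LYP-D3(BJ)/def2-SVP, in electronic energy, raises the barrier, counted from the separated molecules, by 2.6 kcal/mol.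

Where, finally, does the step lead? The path shows a -15.7 kcal/mol reaction energy in electronic energy between the minima at the two ends of the path at ωB97M-V/def2-TZVP//B3LYP-D3(BJ)/def2-SVP in the gas phase. The step carries a -7.5 kcal/mol reaction energy in electronic energy between the minima at the two ends of the path at B3LYP-D3(BJ)/def2-SVP in the gas phase.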